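Which bonds change in the step `O=[S@:9]1[CH2:1][CH:5]=[CH:6][C@@H:4](c2ccc(Br)cc2)[O:2]1>>O=[S:9]=[O:2].Brc1ccc(/[CH:4]=[CH:6]\[CH:5]=[CH2:1])cc1`, and what stands at its reacting atoms?

C4 carries a phenyl ring with a bromine para to the point of attachment, one hydrogen and the ring oxygen O2. C6, bonded to C4, is one end of the ring's double bond C5-C6, and each of those two carbons bears one hydrogen. C1 is a methylene group between C5 and the sulfur S9, and S9 carries, beside O2, a further oxygen, drawn doubly bonded and outside the ring.

The step drawn here, read from left to right, is a retro-hetero-Diels-Alder loss of sulfur dioxide from a sultine to a diene.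

The left side is one molecule, a six-membered ring of S9, C1, C5, C6, C4 and O2, with C4 and S9 drawn as stereocentres. The right side is two molecules: sulfur dioxide `O=[S:9]=[O:2]`, made up of S9, O2 and the further oxygen, and the diene `[CH2:1]=[CH:5]/[CH:6]=[CH:4]\c1ccc(Br)cc1`, a chain of C1, C5, C6 and C4 with the aryl group on C4. C1-S9 breaks, and C4-O2 breaks. C1-C5 rises to a double bond, and C6-C4 rises to a double bond. C5-C6 drops to a single bond. O2-S9 rises to a double bond. In the diene, the aryl group and C5 are drawn on the same side of C6-C4, and C1 is a methylene end.

One set of geometries, optimised at B3LYP-D3(BJ)/def2-SVP, serves both levels; all energies are electronic energies in the gas phase; a reaction energy is the difference between the separate, relaxed molecules of the two sides. This step's reaction energy is 13.1 kcal/mol at B3LYP-D3(BJ)/def2-SVP and 2.1 kcal/mol at B3LYP-D3(BJ)/def2-TZVP; the shift is -11.0 kcal/mol. In this class, with 326 steps counted, the median shift is -10.8 kcal/mol and eight of ten fall between -11.6 kcal/mol and -10.1 kcal/mol; among those counted, this step lies inside that span. On a further step of the class, its reaction energy at B3LYP-D3(BJ)/def2-SVP less 10.8 kcal/mol stands for the one at B3LYP-D3(BJ)/def2-TZVP, allowing 0.8 kcal/mol, as far as that span reaches from the median; that margin is on the change of level alone. On this step: 13.1 kcal/mol less 10.8 kcal/mol gives 2.3 kcal/mol; the value computed at B3LYP-D3(BJ)/def2-TZVP is 2.1 kcal/mol; 0.2 kcal/mol apart, inside the margin.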